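`FC(F)[C@@:2]12O[C@@H:8]([CH:4]=[CH:3]1)[C:1](C(F)(F)F)=[C:9]2C(F)(F)F>>FC(F)[c:2]1o[cH:8][c:1](C(F)(F)F)[c:9]1C(F)(F)F.[CH:3]#[CH:4]`

`FC(F)(F)[C:1]1=[C:9](C(F)(F)F)[C@@:2]2(c3ccco3)O[C@@H:8]1[CH:4]=[CH:3]2>>FC(F)(F)[c:1]1[c:9](C(F)(F)F)[c:2](-c2ccco2)o[cH:8]1.[CH:3]#[CH:4]`

Each of the two reactions drawn here, read from left to right, is a retro-Diels-Alder loss of an alkyne from a 7-oxanorbornadiene to a furan.

Both reactions share one core. The skeleton is a six-membered carbon ring with a single oxygen bridging across it. That oxygen links the two bridgehead carbons, C2 and C8. Two two-carbon bridges also run between them. One is C3 and C4, joined by a double bond, with a hydrogen on each. The other is C9 and C1, joined by a double bond, with a trifluoromethyl group on each. C9 is bonded to C2, C1 is bonded to C8, and C8 carries one hydrogen.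

In both members the same two bonds break, C2-C3 and C8-C4, and no bond forms between atoms that were apart. C3 and C4 leave as acetylene, with C4-C3 now drawn as a triple bond. The oxygen, C2, C9, C1 and C8 stay behind as a furan ring: C2-C9 rises to a double bond, C1-C8 rises to a double bond, and C9-C1 drops to a single bond.

The one change is the group on C2, an atom that loses a bond. In the difluoromethyl member, C2 carries a carbon with two fluorines and a hydrogen. In the 2-furyl member, C2 carries a furan ring, attached through the carbon next to that ring's oxygen. Each group stays on C2 in the product. The difluoromethyl member gives a furan with that group on C2, and the 2-furyl member gives two furan rings joined by a single bond.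

A gap is called only where it is larger than 1.0 kcal/mol; all barriers here come from one level, B3LYP-D3(BJ)/def2-SVP, in the gas phase; both kinds of energy are computed on one set of geometries, optimised at B3LYP-D3(BJ)/def2-SVP, with the harmonic frequencies from there; both members' barriers are counted from the reactant at its lowest located minimum; for the free energies every molecule counts as an ideal gas at 1 atm and 298.15 K.

For the difluoromethyl member the barrier in electronic energy is 37.0 kcal/mol, for the 2-furyl member it is 33.7 kcal/mol; between the two lies a gap of 3.3 kcal/mol, the 2-furyl member being the lower.

In free energy the calculation gives 33.4 kcal/mol for the difluoromethyl member and 30.6 kcal/mol for the 2-furyl member; between the two lies a gap of 2.8 kcal/mol, the 2-furyl member being the lower.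

Between electronic energy and free energy the two barriers move by -3.6 kcal/mol (the difluoromethyl member) and -3.1 kcal/mol (the 2-furyl member); the gap, the 2-furyl member's barrier less the difluoromethyl member's, goes from -3.3 kcal/mol to -2.8 kcal/mol: a move of 0.5 kcal/mol.

Over 202 counted pairs, made of 157 reactions of this class, barriers move by 3.7 kcal/mol in the median, gaps by 0.2 kcal/mol, each taken without its sign; in eight of ten pairs the gap moves by 0.5 kcal/mol at most; the order that is called in electronic energy, in 95 pairs, stands in free energy in 82, is turned round in none and is too close to call in 13; the count takes in this pair too.

Should a further pair of this class come up, the gap in electronic energy carries over to free energy as it is, within 0.5 kcal/mol in eight cases of ten; against a gap's 0.2 kcal/mol, a barrier's own median move is 3.7 kcal/mol: twice as much or more; what is counted is what the change of the kind of energy does to a pair's gap, not the error of the harmonic treatment.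

This pair's own move of the gap, 0.5 kcal/mol, lies within the 0.5 kcal/mol that covers eight cases of ten; the order of the two holds, with the 2-furyl member the lower in electronic energy as in free energy.

How often such an estimate holds was counted on some computed cases of the class; for further cases it may hold less often.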